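Which bonds have to be broken and made in `O=[C:7]1[C@@H:6]2C[C@@H](c3ccncc3)[C@@H:1]([CH:9]=[CH:4]2)[O:2]1>>O=[C:7]=[O:2].c1cc([C@@H]2C[CH:6]=[CH:4][CH:9]=[CH:1]2)ccn1`, and what are the molecules on its two sides?

As drawn, from left to right, this step is a retro-Diels-Alder loss of carbon dioxide from the bicyclic adduct of a 2-pyrone and an alkene.

C6-C7 and C1-O2 have to break. C6-C4 rises to a double bond, C9-C1 rises to a double bond and O2-C7 rises to a double bond, while C4-C9 drops to a single bond. No new bond joins two atoms that are unconnected in the reactant.

The reactant `O=[C:7]1[O:2][C@@H:1]2[CH:9]=[CH:4][C@H:6]1C[C@H]2c1ccncc1` is a bridged bicycle of three six-membered rings that share two bridgehead carbons. These bridgeheads are C1 and C6, and each carries one hydrogen. Three bridges of two atoms join them. The first is the alkene unit, with C9 on C1 and C4 on C6, and one hydrogen on each of these two carbons. The second is the cyclic ester unit, with O2 on C1 and the carbonyl carbon C7 on C6. The third is a saturated link of a methylene group on C6 and a methine carbon on C1. That methine carbon carries a pyridine ring, attached through the ring carbon opposite the nitrogen.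

On the product side stand two molecules. The first, `O=[C:7]=[O:2]`, is carbon dioxide, made up of C7, O2 and the carbonyl oxygen of the reactant. The second, `[CH:4]1=[CH:6]C[C@@H](c2ccncc2)[CH:1]=[CH:9]1`, is a cyclohexadiene with a pyridine substituent. Its diene runs through C6, C4, C9 and C1, with the methylene group on C6 and the pyridine-bearing methine carbon on C1.

The two levels differ in how the energy is computed, not in the structures: the geometries are those of B3LYP-D3(BJ)/def2-SVP; a reaction energy is the difference between the separate, relaxed molecules of the two sides; electronic energies in the gas phase are used throughout. From B3LYP-D3(BJ)/def2-SVP to B3LYP-D3(BJ)/def2-TZVP this step's reaction energy goes from -3.5 kcal/mol to -9.6 kcal/mol: a shift of -6.1 kcal/mol. In this class, with 384 steps counted, shifts run from -7.5 kcal/mol to -6.2 kcal/mol in eight cases of ten, with a median of -6.7 kcal/mol; this step, one of those counted, lies over that span. For a further step of this class, the reaction energy at B3LYP-D3(BJ)/def2-TZVP is estimated as the one at B3LYP-D3(BJ)/def2-SVP less 6.7 kcal/mol, usually to within 0.8 kcal/mol (how far that span reaches from its median); the margin tells how well the one level can stand in for the other in this class, not how accurate either is. On this step: -3.5 kcal/mol less 6.7 kcal/mol gives -10.2 kcal/mol; at B3LYP-D3(BJ)/def2-TZVP the calculation gives -9.6 kcal/mol; the two values lie 0.6 kcal/mol apart, inside the margin; a step beyond the span's end nearer the median can still lie inside the margin, which is the span's longer side.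

How often such an estimate holds was counted on some computed cases of the class; for further cases it may hold less often.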